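`Br[C:3]#[N+:8][O-:5].FC(F)(F)Oc1ccc([C:6]#[N:1])cc1`

Student: What happens when these two molecules join, and how hard is it?

Tutor: Look at the ring of five atoms, C3, N8, O5, C6 and N1, in this drawing: `Br[C:3]#[N+:8][O-:5].FC(F)(F)Oc1ccc([C:6]#[N:1])cc1>>FC(F)(F)Oc1ccc(-[c:6]2[o:5][n:8][c:3](Br)[n:1]2)cc1`. As drawn, from left to right, this step is a 1,3-dipolar cycloaddition of a nitrile oxide to a nitrile. Partner A is `[O-:5][N+:8]#[C:3]Br`, which bears C3, O5 and N8, and partner B is `[N:1]#[C:6]c1ccc(OC(F)(F)F)cc1`, which bears N1 and C6. In partner A, N8 stands between C3 and O5, and C3 carries the bromine. In partner B, C6 carries the benzene ring with its trifluoromethoxy group, and N1 is the end of the cyano group. Two bonds form, C3-N1 and O5-C6, and these close the ring.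

Before we follow those bonds along the path, one convention: charges are IAO charges and bond orders are Wiberg bond orders in the IAO basis, at B3LYP-D3(BJ)/def2-SVP. Do they form through an intermediate, or along a single stretch of path? Along the path the bonds change in one stage. Which of the two changes first? Along the path C3-N1 changes before O5-C6.

How long are the new bonds at the saddle point? The optimised structure, with a single imaginary frequency of 385i cm-1, has C3-N1 at 2.04 Å and O5-C6 at 2.32 Å at the transition state. The closed ring has a C3-N1 distance of 1.36 Å at the product end of the path and an O5-C6 distance of 1.34 Å. How much bonding is there at the saddle point? The transition state has a C3-N1 bond order of 0.30 at the transition state and an O5-C6 bond order of 0.19. Inside the partners, the structure has a C3-N8 bond order of 2.08, an N8-O5 bond order of 1.36 and an N1-C6 bond order of 2.57. Where does that place the saddle point between reactants and product? The two forming bonds have made 20% of their change in bond order on average, and the saddle point is early.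

Does charge pass from one partner to the other? Partner A has taken up 0.03 e of charge at the transition state, and partner B has given up 0.03 e of charge at the transition state.

Now for the energies. Barriers are counted from the separated molecules; unless something else is named they are given in electronic energy, in the gas phase, at PBE0-D3(BJ)/def2-TZVP//B3LYP-D3(BJ)/def2-SVP. How high is the climb? In the calculation, the barrier in electronic energy above the separated molecules in the gas phase, always with the saddle point and the minima on both sides as optimised at B3LYP-D3(BJ)/def2-SVP, comes to 8.5 kcal/mol at B3LYP-D3(BJ)/def2-SVP, 11.7 kcal/mol at M06-2X/6-31G(d), 12.7 kcal/mol at ωB97X-D/def2-SVP, 15.1 kcal/mol at ωB97X-D/def2-TZVP and 10.5 kcal/mol at PBE0-D3(BJ)/def2-TZVP. What does it cost to bend each partner into shape, and what comes back when they meet? The 18.1 kcal/mol of electronic energy to distort partner A, the 3.9 kcal/mol of electronic energy to distort partner B and the electronic interaction energy of -13.5 kcal/mol between them add up to the barrier of 8.5 kcal/mol in electronic energy above the separated molecules at B3LYP-D3(BJ)/def2-SVP in the gas phase. Where does the step end? The step closes with a -67.6 kcal/mol reaction energy in electronic energy between the separate, relaxed molecules of the two sides at PBE0-D3(BJ)/def2-TZVP//B3LYP-D3(BJ)/def2-SVP in the gas phase.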